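Let us start with what we can read off the board before any calculation enters. One partner is `C/[N+:9]([CH2-:6])=[CH:3]/[C:7](C)=O`. N9 carries a methyl group and the formal positive charge, and it is double-bonded to C3. C3 bears the acetyl group, joined through its carbonyl carbon C7, along with one hydrogen. On the other side of N9 sits C6, a bare methylene end with the formal negative charge. The other partner is `c1cc([C:1]#[CH:8])ccn1`. C1 of its triple bond bears the pyridyl ring, and C8 bears only a hydrogen.

So each partner has one substituted reacting carbon and one unsubstituted reacting carbon, and that gives us a fork. Both ways make two new carbon-carbon bonds between the ends of the two partners, and each product as drawn holds a five-membered ring with one nitrogen in it. The triple bond of the alkyne ends up as the double bond of that ring, and the C3-N9 double bond becomes a single bond.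

Here is one branch, the path we call substituted carbon at substituted carbon: `C/[N+:9]([CH2-:6])=[CH:3]/[C:7](C)=O.c1cc([C:1]#[CH:8])ccn1>>C[N:9]1[CH2:6][CH:8]=[C:1](c2ccncc2)[C@@H:3]1[C:7](C)=O`. In it C3-C1 forms and C6-C8 forms, and the acetyl-bearing carbon ends up next to the pyridyl-bearing carbon in `CC(=O)[C@H]1C(c2ccncc2)=CCN1C`. Here is the other branch, substituted carbon at unsubstituted carbon: `C/[N+:9]([CH2-:6])=[CH:3]/[C:7](C)=[O:10].c1cc([C:1]#[CH:8])ccn1>>C[N:9]1[CH2:6][C:1](c2ccncc2)=[CH:8][C@H:3]1[C:7](C)=[O:10]`. In it C3-C8 forms and C6-C1 forms, and the product is `CC(=O)[C@@H]1C=C(c2ccncc2)CN1C`.

What would we guess from the drawings alone? From the structures one would expect the acetyl group to pull electron density away from C3 and onto its oxygen. That should leave the methylene end C6 as the more nucleophilic terminus. The forecaster reasoned that the pyridyl ring would act as an acceptor conjugated with the triple bond, and that the terminal C8 would be the more electrophilic carbon. The forecaster expected that the best match would pair C6 with C8 and C3 with C1. It thought that the linear alkyne would keep the acetyl and pyridyl groups from getting much in each other's way. The forecaster expected that the opposite pairing would lose the match, and that the substituted carbon at substituted carbon path would have the lower barrier.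

One convention for all the energies we now write up: unless the sentence names something else, read every energy as electronic energy at ωB97M-V/def2-TZVP on geometries from B3LYP-D3(BJ)/def2-SVP in the gas phase and every barrier as measured from the separated molecules. Turning to the two barriers, the blind forecast that the substituted carbon at substituted carbon path would have the lower barrier does not hold: the barrier in electronic energy above the separated molecules at ωB97M-V/def2-TZVP//B3LYP-D3(BJ)/def2-SVP in the gas phase on the substituted carbon at unsubstituted carbon path, 4.6 kcal/mol, and that on the substituted carbon at substituted carbon path, 3.6 kcal/mol, are about the same.

We put the two values side by side on the board: the barrier in electronic energy above the separated molecules at ωB97M-V/def2-TZVP//B3LYP-D3(BJ)/def2-SVP in the gas phase of the substituted carbon at substituted carbon path and that of the substituted carbon at unsubstituted carbon path lie 1.0 kcal/mol apart, which counts as about the same. The substituted carbon at substituted carbon path and the substituted carbon at unsubstituted carbon path lie too close to name a winner.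

Now we look inside the two transition states, both of which have the acetyl carbonyl group s-cis to the reacting C3-N9 double bond. Charges are IAO charges and bond orders are Wiberg bond orders in the IAO basis, at B3LYP-D3(BJ)/def2-SVP. The transition state is early in both paths.

We begin with the branch we drew at the top, and we ask about each new bond in turn: C3-C1 has made 12% of its change in bond order at the transition state of the substituted carbon at substituted carbon path, while C6-C8 has made 31% of its change in bond order. C6-C8 is further along than C3-C1 at the transition state of the substituted carbon at substituted carbon path.

We move our finger across to the rival branch and ask the same question there: C3-C8 has made 27% of its change in bond order at the transition state of the substituted carbon at unsubstituted carbon path, and C6-C1 has made 22% of its change in bond order.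

What does the methylene end look like at the two saddle points? The charge on C6 at the transition state of the substituted carbon at unsubstituted carbon path, -0.19 e, and that at the transition state of the substituted carbon at substituted carbon path, -0.20 e, are about the same.

And what about the two ring products, measured against the starting molecules? The reaction energy in electronic energy between the separate, relaxed molecules of the two sides at ωB97M-V/def2-TZVP//B3LYP-D3(BJ)/def2-SVP in the gas phase on the substituted carbon at unsubstituted carbon path, -72.2 kcal/mol, and that on the substituted carbon at substituted carbon path, -72.5 kcal/mol, are about the same.

Finally, we turn to the energies from the method that supplied the geometries, where the barrier in electronic energy above the separated molecules at B3LYP-D3(BJ)/def2-SVP in the gas phase on the substituted carbon at unsubstituted carbon path, 1.3 kcal/mol, is higher than that on the substituted carbon at substituted carbon path, -1.8 kcal/mol.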